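`[CuH:3]<-1(<-[CH2:2]=[CH:1]1COC1=CC(C2=C(C1=O)[C@]13COC(=O)[C@@](CCC3)([C@@H]1C=C2)C)=O)<-[C]1N(c2c(C)cc(cc2C)C)CCN1c1c(cc(C)cc1C)C`

Next to Cu3 stand the hydride H3, the alkene C1-C2 held side-on, and the carbon of a ring lying between its nitrogens: `[CuH:3]<-1(<-[CH2:2]=[CH:1]1COC1=CC(C2=C(C1=O)[C@]13COC(=O)[C@@](CCC3)([C@@H]1C=C2)C)=O)<-[C]1N(c2c(C)cc(cc2C)C)CCN1c1c(cc(C)cc1C)C>>[Cu:3]([CH2:2][CH2:1]COC1=CC(C2=C([C@]34[C@@H](C=C2)[C@](CCC3)(C(=O)OC4)C)C1=O)=O)<-[C]1N(c2c(cc(C)cc2C)C)CCN1c1c(cc(cc1C)C)C`. In the starting complex Cu3 holds a dimesityl imidazolidinylidene carbene. C2 is the end methylene of the alkene, and C1 carries the methylene of an allyl ether, whose oxygen joins a fused polycyclic ring system bearing ketones and a lactone. What happens here is the shift of a hydride from copper to the inner carbon of a bound alkene. As the drawing has it, C1-H3 forms while Cu3-H3 and Cu3-C1 break, and at the finish C2 is the carbon on Cu3, with C1 a methylene bonded to it. The carbene ring stays on Cu3 from start to finish, and the fused ring system takes no part in the bond changes. The neural network potential OrbMol v2 supplied both geometries and energies; the potential was trained to reproduce ωB97M-V/def2-TZVPD, and a small network, taught at that level on copper hydride insertions that leave copper on the inner carbon and on like steps at other metals, but on none that leave copper on the end carbon, corrected both geometries and energies. The drawing leaves some matters open. Which way does the hydride add across the alkene? The drawing set the direction of addition, the calculation did not find it, and the direction that puts Cu3 on C1 is not covered here. Does the hydride go for the ketones or the lactone ahead of the alkene? Whether the hydride would take another group of the molecule first was not examined. Where does this step stand in the catalytic cycle? This is a single step of the cycle, from a complex treated as formed. Which spin state applies? The complex was treated as a singlet throughout. The geometry can now be followed along the atoms in motion, starting with the hydride on the metal. Cu3-H3 is 1.55 Å at the outset and 1.63 Å at the top. Cu3-C1 goes from 2.03 Å at the outset to 2.07 Å at the top. C1-C2 moves from 1.38 Å at the outset to 1.44 Å at the top. C1-H3 stands at 1.53 Å at the top. No bond lengths are quoted for the end, as too few were checked. Gas-phase electronic energy is meant, measured from the starting form. The step meets a 16.1 kcal/mol barrier. A single starting conformer lies behind the barrier. Counted from the start, the final form is 16.0 kcal/mol lower, and the way from the finish faces 32.1 kcal/mol for the reverse step. The electronic energies include no zero-point energy, and a hydrogen moves in this step.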